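Start with the groups on the reacting atoms, straight off the drawing `N#Cc1ccc([C:7](=[CH2:5])[N-:8][N+:3]#[C:9]c2ccccc2)cc1>>N#Cc1ccc([C:7]2=[N:8][N:3]=[C:9](c3ccccc3)[CH2:5]2)cc1`: C7 carries a benzene ring with a cyano group in the para position, and C9 carries an unsubstituted phenyl ring. The step drawn here, read from left to right, is a 1,5-electrocyclisation of an N-vinyl nitrile imine.

The reactant is an open chain, so walk along it. C5 is a terminal methylene, doubly bonded to C7. C7 holds the cyano-bearing ring and is singly bonded to N8. N8 bears a formal negative charge and is singly bonded to N3, which bears a formal positive charge. N3 is triply bonded to C9, and C9 closes off the chain with its phenyl ring. The two formal charges sit on neighbouring nitrogens, and the molecule as a whole is neutral. The two ends of the chain are C5 and C9, and those are the atoms that join.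

One bond forms: C9-C5, the new bond that closes the ring. Three existing bonds change order as drawn. C7-C5 drops to a single bond, N8-C7 rises to a double bond, and C9-N3 passes from triple to double. The bond between the two nitrogens is single on both sides of the arrow, and no hydrogen moves. The product is a neutral five-membered ring with two carbon-nitrogen double bonds and no formal charges; C5 is now a ring methylene between C7 and C9, each of which keeps its aryl group.

The geometries come from B3LYP-D3(BJ)/def2-SVP; the barriers, electronic energies in the gas phase, count from the reactant at its lowest located minimum. At M06-2X/def2-TZVP this step's barrier is 18.4 kcal/mol, at ωB97M-V/def2-TZVP 13.5 kcal/mol: a move by -4.9 kcal/mol. Among the 100 steps of its class computed alike the median move is -4.1 kcal/mol; between -5.1 kcal/mol and -3.7 kcal/mol lie eight of ten: this step lies inside that span. For a next step of this class computed alike: add the class's median to the barrier at M06-2X/def2-TZVP and allow for 1.0 kcal/mol: in eight of ten or more of these steps the sum lay that near the barrier at ωB97M-V/def2-TZVP. For this step the sum is 14.3 kcal/mol and the barrier at ωB97M-V/def2-TZVP 13.5 kcal/mol: 0.8 kcal/mol apart, within the allowance; with nothing added the two barriers lie 4.9 kcal/mol apart; this step is one of the 100 steps counted.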